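The bonds to make and break, named by their labels, come straight from the drawing: `C=[C:6]([O:5]N)/[CH:2]=[CH:9]/O>>C=[C:6]=[CH:2][CH:9](O)[O:5]N`. The steps of one class all share one pattern of changing bonds between the same elements; in this step a carbon-oxygen bond forms, a carbon-oxygen bond breaks, a carbon-carbon single bond becomes a double bond and a carbon-carbon double bond becomes a single bond; the members are steps that start from one molecule, taken from two public data sets and computed anew. Membership goes by the changing bonds and by which of them share an atom, not by what else the molecule bears; the largest member has 10 non-hydrogen atoms. C9-O5 has to be made and C6-O5 has to be broken. O5 carries an amino group, and that oxygen with its nitrogen is the unit that changes carbons, from C6 to C9, across the chain. The reactant is an open-chain diene of four carbons: a methylene end is double-bonded to C6, C6 is single-bonded to C2, and C2 is double-bonded to C9. C6 bears O5 and no hydrogen. C2 bears one hydrogen. C9 bears one hydrogen and a hydroxyl group, so it holds an oxygen of its own, and O5 comes to it as a second. C9-C2 drops to a single bond, and C6-C2 rises to a double bond. At the saddle point the reacting atoms form a ring of four atoms: O5, C6, C2 and C9. The product is an open-chain allene: C6 now has double bonds to the methylene carbon and to C2, and C9 is a saturated carbon bearing the hydroxyl group, the O5 amino unit, C2 and one hydrogen. Electronic energies in the gas phase, barriers from the minimum at the reactant end of the path; both levels on geometries from B3LYP-D3(BJ)/def2-SVP. At B3LYP-D3(BJ)/def2-SVP this step's barrier is 63.7 kcal/mol, at ωB97M-V/def2-TZVP 67.3 kcal/mol: a move by +3.6 kcal/mol. For that change the class's median is +0.7 kcal/mol over 302 steps computed alike; eight of ten lie between -1.5 kcal/mol and +4.4 kcal/mol; this step lies inside that span. The class moves by +0.7 kcal/mol in the median, by less than its allowance; on a single step the median may help or not; what carries over to a next step computed alike is the barrier at B3LYP-D3(BJ)/def2-SVP plus the class's median, with an allowance of 3.7 kcal/mol, as an estimate of the barrier at ωB97M-V/def2-TZVP: of the steps counted, eight of ten or more bear that out. With nothing added this step's barriers at B3LYP-D3(BJ)/def2-SVP and at ωB97M-V/def2-TZVP lie 3.6 kcal/mol apart; with the median added the sum reads 64.4 kcal/mol and misses by 2.9 kcal/mol: within the allowance. This step is itself among the 302 steps counted.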